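`c1coc([S@@:4]([S:6][CH3:1])=[O:9])c1`

S4 is the busy centre here: it carries the furan ring, bound through the ring carbon next to the ring oxygen, the doubly bonded oxygen O9, and S6. S6 in turn carries the methyl carbon C1, and H1 is one of the hydrogens on that methyl group. The starting material is `CS[S@@](=O)c1ccco1`, and the step as drawn is `c1coc([S@@:4]([S:6][CH3:1])=[O:9])c1>>[CH2:1]=[S:6].c1coc([S:4][OH:9])c1`.

The step drawn here, read from left to right, is a syn elimination of a thiosulfinate over five centres, giving a thiocarbonyl compound and a sulfenic acid.

Reading the drawing: H1 has to travel from C1 to O9, so H1-O9 forms while H1-C1 breaks. S6-S4 breaks as well, S4-O9 drops to a single bond, and C1-S6 rises to a double bond in the thiocarbonyl fragment.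

The forecaster reasoned that the sulfur-sulfur bond was long and weak, so S6-S4 should run ahead of the hydrogen transfer. The forecaster judged the methyl carbon-hydrogen bond strong and, mistakenly, unactivated (the neighbouring sulfur activates it somewhat), and it expected H1-C1 to lag. The forecaster pictured S6-S4 clearly stretched at the transition state, while H1-C1 would have lengthened only modestly. The forecaster thought the furan ring would make the sulfenic acid a better leaving fragment, and it reasoned that the weak sulfur-sulfur bond would also ease the step. Breaking a strong carbon-hydrogen bond and making a fragile thiocarbonyl product should still add to the cost.

Now the geometry. The two breaking bonds begin with H1-C1 at 1.10 Å at the reactant end of the path and S6-S4 at 2.22 Å. The optimised saddle structure has H1-O9 at 1.20 Å and H1-C1 at 1.41 Å and S6-S4 at 2.61 Å at the transition state.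

The forecast of 1.32 Å for H1-C1 was 0.09 Å too short, which counts as a hit. The forecast of 2.65 Å for S6-S4 was 0.04 Å too long, which counts as a hit.

How far has each bond come? A definition for later reading: by bond order is meant the Wiberg bond order in the IAO basis, by charge the IAO charge, at B3LYP-D3(BJ)/def2-SVP. The saddle structure carries H1-C1 with a bond order of 0.41 at the transition state and S6-S4 with a bond order of 0.38. On the receiving side of H1 there is H1-O9 with a bond order of 0.48, and the carbon-sulfur link stands as C1-S6 with a bond order of 1.42. H1-C1 stands at 60% of its change in bond order, and S6-S4 stands at 57% of its change in bond order.

On the sequence of the two breaking bonds, the blind forecast that S6-S4 would be further along than H1-C1 at the transition state does not hold: at the transition state, H1-C1 and S6-S4 are about equally far along. The three forming and breaking bonds have made 58% of their change in bond order on average at the transition state, with a synchronicity of 0.99 at the transition state. Along the path H1-C1 and H1-O9 change together. The path has a single stage, and the saddle point is central.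

What happens to the charge around the sulfur-oxygen unit? S4 starts with a charge of 1.00 e on S4 at the reactant end of the path and arrives at a charge of 0.73 e on S4 at the transition state. O9 starts with a charge of -0.81 e on O9 at the reactant end of the path and arrives at a charge of -0.64 e on O9 at the transition state.

Then the energy. What follows is electronic energy at ωB97M-V/def2-TZVP on geometries from B3LYP-D3(BJ)/def2-SVP in the gas phase wherever nothing else is named, with each barrier counted from the minimum at the reactant end of the path. The climb to the saddle point comes out as a 29.5 kcal/mol barrier in electronic energy above the minimum at the reactant end of the path at ωB97M-V/def2-TZVP//B3LYP-D3(BJ)/def2-SVP in the gas phase.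

The blind forecast of 27.0 kcal/mol for the barrier in electronic energy above the minimum at the reactant end of the path at ωB97M-V/def2-TZVP//B3LYP-D3(BJ)/def2-SVP in the gas phase was 2.5 kcal/mol too low.

The step ends with the two fragments at a reaction energy of 21.9 kcal/mol in electronic energy between the minima at the two ends of the path at ωB97M-V/def2-TZVP//B3LYP-D3(BJ)/def2-SVP in the gas phase.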